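In the step as drawn, `CC(=O)[N-:8]/[N+:6](C)=[N:5]/C.c1csc([C:1]#[CH:3])c1>>CC(=O)[N:8]1[N:6](C)[N:5](C)[CH:3]=[C:1]1c1cccs1`, an acetyl group sits on N8, methyl groups sit on N5 and on its neighbour N6, a thiophene ring sits on C1, and C3 carries a single hydrogen atom.

The step drawn here, read from left to right, is a 1,3-dipolar cycloaddition of an azimine to an alkyne.

On the left stand two molecules. The azimine `C/[N:5]=[N+:6](\C)[N-:8]C(C)=O` is an open chain of three nitrogen atoms, with a formal negative charge on the terminal atom N8, a formal positive charge on the central atom N6, and a double bond from N6 to the other terminal atom, N5. The alkyne `[CH:3]#[C:1]c1cccs1` has its triple bond between C1 and C3, at the end of the side chain on the thiophene. On the right stands one molecule, `CC(=O)N1C(c2cccs2)=CN(C)N1C`, which holds a five-membered ring of three nitrogen atoms and two carbon atoms. No atom is lost: the product contains every atom of both reactants.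

Two bonds are new on the product side. N5-C3 forms between one terminus of the azimine and the terminal alkyne carbon, and N8-C1 forms between the other terminus and the alkyne carbon attached to the thiophene. N5-N6 drops to a single bond, and C3-C1, a triple bond in the alkyne, drops to a double bond. Both formal charges of the azimine are absent from the product, where every ring atom is drawn neutral. The drawing pairs N8 with C1, which places the acetyl group and the thiophene ring on adjacent ring atoms.

In this class two molecules become one; a reaction energy here is the product side's energy less the reactant side's, taken between the separate, relaxed molecules of the two sides; a single level serves throughout, B3LYP-D3(BJ)/def2-SVP in the gas phase, for geometries and harmonic frequencies too. In electronic energy the reaction energy is -64.8 kcal/mol, with zero-point energy -60.7 kcal/mol: this step's correction comes to +4.1 kcal/mol. Every vibration keeps some energy even at absolute zero, its zero-point energy; where two molecules join, part of their translation and rotation turns into new vibrations, which add to the product side's zero-point energy. Whatever the class, over 22,029 computed steps in which two molecules become one, the largest with 28 non-hydrogen atoms, the median correction is +4.5 kcal/mol, four in five from +3.4 kcal/mol to +5.6 kcal/mol; for a similar step of a class not counted here: add 4.5 kcal/mol to its electronic reaction energy; margin 1.1 kcal/mol. That count is mostly of cycloadditions, though, and a whole class of any kind can lie outside its margin. For the 413 steps counted in this class alone the correction has a median of +4.1 kcal/mol and spans +3.6 kcal/mol to +4.5 kcal/mol in four cases of five; this step lies inside that range. The class's rule gives a further step's reaction energy with zero-point energy as its electronic reaction energy plus 4.1 kcal/mol, give or take 0.5 kcal/mol, as far as that range reaches from the median; what the margin covers is the correction's spread, not the error of a reaction energy. For this step the count of molecules alone leads to -60.3 kcal/mol, the calculation to -60.7 kcal/mol: a gap of 0.4 kcal/mol, inside the count's margin of 1.1 kcal/mol. With the class's median, -64.8 kcal/mol plus 4.1 kcal/mol, the estimate for this step, -60.7 kcal/mol, meets the computed value to the tenth; of the two the class's rule lands nearer.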